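`COC(OC)/[CH:6]=[S+:8]/[O-:4].CC(=O)[C:9]#[CH:1]`

The ring in which the bonds change has five atoms: C6, S8, O4, C9 and C1, in that order around the ring, with C1 joined back to C6. Three of them come from `COC(OC)/[CH:6]=[S+:8]/[O-:4]`. In this molecule C6 is doubly bonded to S8, and S8 carries O4; as drawn, S8 bears a formal plus charge and O4 a formal minus charge. C6 has one hydrogen and one further substituent, a dimethoxymethyl group: a carbon with two methoxy groups and a hydrogen of its own. That group stands trans to O4 across the double bond. The other two ring atoms come from `CC(=O)[C:9]#[CH:1]`, a small ketone. C9 and C1 are the two ends of its carbon-carbon triple bond. C1 is the terminal end and carries a hydrogen; C9 carries the acetyl group, whose carbonyl carbon is attached directly to C9 and bears a methyl group.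

Two new bonds form between the molecules: C6-C1 joins the dimethoxymethyl-bearing carbon to the terminal carbon, and O4-C9 joins the oxygen to the acetyl-bearing carbon. In the same step C6-S8 drops to a single bond, and C1-C9 goes from a triple bond to a double bond. The product is `COC(OC)[C@@H:6]1[CH:1]=[C:9](C(C)=O)[O:4][S:8]1`, a neutral five-membered ring with the formal charges gone. Sulfur and oxygen sit side by side in it, and sulfur has C6 and O4 as its two neighbours. The acetyl group stays on C9, now a ring carbon next to the oxygen and doubly bonded to C1. C1 keeps its hydrogen. C6 lies between sulfur and C1 and keeps its hydrogen and its dimethoxymethyl group.

This reaction's class has a card, which rests on 44 reactions of our own computing; each is, as drawn, a 1,3-dipolar cycloaddition of a sulfine (a thiocarbonyl oxide) to an alkyne, and has a path that joins its two ends; all of them are computed here along the path that bonds the substituted carbon of the alkyne to the oxygen end of the dipole, and vary in the group trans to the oxygen on the thiocarbonyl S-oxide's hydrogen-bearing carbon and in the group on the triple bond. Energies are electronic energies at ωB97M-V/def2-TZVP//B3LYP-D3(BJ)/def2-SVP in the gas phase; a barrier counts from the separated molecules. The card's barriers have a median of 17.9 kcal/mol; eight of ten lie between 15.9 kcal/mol and 20.4 kcal/mol. The card's test on itself: each member is left out in turn and given the median of the others; the mean absolute error is 1.3 kcal/mol, and 75% of the estimates lie within two kcal/mol. For this reaction the estimate, the median of the other members, is 18.0 kcal/mol. Computed for this reaction itself, the barrier is 14.6 kcal/mol. Among the card's barriers this one lies under the lower end of the span that holds eight of ten. The estimate missed by 3.4 kcal/mol, too high; that is larger than the card's mean error of 1.3 kcal/mol. At the saddle point, C6-C1: between 2.06 Å and 2.24 Å in eight of ten of the card's reactions, 2.10 Å by the card's estimate, 2.06 Å in the calculation; O4-C9: between 2.13 Å and 2.42 Å in eight of ten of the card's reactions, 2.35 Å by the card's estimate, 2.42 Å in the calculation. By how far its bonds have changed, this is an early transition state.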